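`C[C:8](C)=[N+:9]=[N-:5].C/[CH:4]=[CH:6]/C1CCC1`

Let us begin at the board with the ring of five atoms at the saddle point, C8, N9, N5, C4 and C6, in the step `C[C:8](C)=[N+:9]=[N-:5].C/[CH:4]=[CH:6]/C1CCC1>>C[C:8]1(C)[N:9]=[N:5][C@@H:4](C)[C@@H:6]1C1CCC1`.

As drawn, from left to right, this step is a 1,3-dipolar cycloaddition of a diazo compound to an alkene.

We read the structures atom by atom. In `C[C:8](C)=[N+:9]=[N-:5]`, C8 carries two methyl groups and is joined to N9, and N9 is joined to the terminal nitrogen N5. In `C/[CH:4]=[CH:6]/C1CCC1`, the double bond runs between C4, which carries a methyl group, and C6, which carries the four-membered carbon ring. On the right of the arrow, C8 is bonded to C6 and N5 is bonded to C4, so two bonds form, C8-C6 and N5-C4. C6-C4 drops to a single bond, and C8-N9 drops to a single bond.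

The saddle point and the minima on both sides were optimised at B3LYP-D3(BJ)/def2-SVP, and every other level here is a single point on those geometries. How high is the barrier at each level, and how far does the number differ from one level to the next? What is the reaction energy at each of them?

For the numbers we take the setting, unless another is named: electronic energy, B3LYP-D3(BJ)/def2-SVP, the gas phase, with a barrier measured from the separated molecules.

Let us take the shifts one level at a time, and we open with the single point at the head of the board. From B3LYP-D3(BJ)/def2-SVP to B3LYP/6-31G(d)//B3LYP-D3(BJ)/def2-SVP the barrier, counted from the separated molecules, rises by 9.3 kcal/mol; both barriers are in electronic energy in the gas phase. The next level has another functional and the same basis set. From B3LYP-D3(BJ)/def2-SVP to M06-2X/6-31G(d)//B3LYP-D3(BJ)/def2-SVP the barrier, counted from the separated molecules, rises by 1.5 kcal/mol; both barriers are in electronic energy in the gas phase. The level after that keeps this functional and takes another basis set. From B3LYP-D3(BJ)/def2-SVP to M06-2X/def2-TZVP//B3LYP-D3(BJ)/def2-SVP the barrier, counted from the separated molecules, rises by 5.0 kcal/mol; both barriers are in electronic energy in the gas phase. Now comes a third functional, with two basis sets in turn. From B3LYP-D3(BJ)/def2-SVP to ωB97X-D/6-311+G(d,p)//B3LYP-D3(BJ)/def2-SVP the barrier, counted from the separated molecules, rises by 2.7 kcal/mol; both barriers are in electronic energy in the gas phase. The second of the pair closes the row. From B3LYP-D3(BJ)/def2-SVP to ωB97X-D/def2-TZVP//B3LYP-D3(BJ)/def2-SVP the barrier, counted from the separated molecules, rises by 5.1 kcal/mol; both barriers are in electronic energy in the gas phase.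

Now the barriers themselves, in that same order, with the level of the geometries at the head. On the geometries optimised at B3LYP-D3(BJ)/def2-SVP, the saddle point's and those of the minima on both sides, the barrier in electronic energy above the separated molecules in the gas phase comes to 12.1 kcal/mol at B3LYP-D3(BJ)/def2-SVP, 21.4 kcal/mol at B3LYP/6-31G(d), 13.6 kcal/mol at M06-2X/6-31G(d), 17.1 kcal/mol at M06-2X/def2-TZVP, 14.8 kcal/mol at ωB97X-D/6-311+G(d,p) and 17.2 kcal/mol at ωB97X-D/def2-TZVP.

We turn to the two ends of the path, the separate reactants and `C[C@@H]1N=NC(C)(C)[C@H]1C1CCC1`. The optimised minima carry a reaction energy of -35.9 kcal/mol at B3LYP-D3(BJ)/def2-SVP in the gas phase, in electronic energy, between the separate, relaxed molecules of the two sides. We go along the board in the same order, and the opening single point gives a reaction energy of -28.3 kcal/mol at B3LYP/6-31G(d)//B3LYP-D3(BJ)/def2-SVP in the gas phase, in electronic energy, between the separate, relaxed molecules of the two sides. Next stands a reaction energy of -45.7 kcal/mol at M06-2X/6-31G(d)//B3LYP-D3(BJ)/def2-SVP in the gas phase, in electronic energy, between the separate, relaxed molecules of the two sides. With the other basis set we write down a reaction energy of -39.3 kcal/mol at M06-2X/def2-TZVP//B3LYP-D3(BJ)/def2-SVP in the gas phase, in electronic energy, between the separate, relaxed molecules of the two sides. The third functional brings a reaction energy of -44.1 kcal/mol at ωB97X-D/6-311+G(d,p)//B3LYP-D3(BJ)/def2-SVP in the gas phase, in electronic energy, between the separate, relaxed molecules of the two sides. The row closes with a reaction energy of -40.8 kcal/mol at ωB97X-D/def2-TZVP//B3LYP-D3(BJ)/def2-SVP in the gas phase, in electronic energy, between the separate, relaxed molecules of the two sides.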